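`C[Si](C)(C)[C:4](=[CH2:9])[CH2:6][O:1][S@@:2](C)=O>>C[Si](C)(C)[C:4]([CH2:9][S:2](C)(=O)=[O:1])=[CH2:6]`

`C[S@:2](=O)[O:1][CH2:6][C:4](c1cccc(C#N)c1)=[CH2:9]>>C[S:2](=O)([CH2:9][C:4](c1cccc(C#N)c1)=[CH2:6])=[O:1]`

Read from left to right, both reactions drawn here are of one class: each is a [2,3] rearrangement of an allyl sulfinate to an allyl sulfone.

What stays the same in both reactions: the sulfinate end and the allyl skeleton. S2 carries a methyl group and an oxo oxygen and is bonded to O1. O1 sits on the methylene carbon C6, C6 is bonded to C4, and C4 holds a double bond to the terminal methylene carbon C9. S2 is a stereocentre in each reactant as drawn.

For both the trimethylsilyl member and the 3-cyanophenyl member, C9-S2 forms and C6-O1 breaks in the same step. C4-C6 rises to a double bond, C9-C4 drops to a single bond, and O1-S2 rises to a double bond. The reacting atoms S2, O1, C6, C4 and C9 form a ring of five atoms at the transition state.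

The one changed group sits on C4. In the trimethylsilyl member, C4 carries a silicon atom with three methyl groups. In the 3-cyanophenyl member, C4 carries a benzene ring through one ring carbon, with a cyano group meta to that carbon. C4 is the middle atom of the allyl unit: it neither gains nor loses a bonded partner, and it is directly bonded to C6, which loses O1, and to C9, which gains S2.

Each product is an allyl sulfone. S2 carries the methyl group, two oxo oxygens and C9; C9 is bonded to C4, and C4 holds a double bond to C6, now the terminal methylene carbon, with the changed group still on C4.

The geometries come from B3LYP-D3(BJ)/def2-SVP for both kinds of energy, the harmonic frequencies from the same level; both members' barriers are counted from the reactant at its lowest located minimum; two barriers that lie 1.0 kcal/mol or less apart count as too close to call; the level and the medium stay the same throughout: B3LYP-D3(BJ)/def2-SVP, in the gas phase; a free energy here means 298.15 K and an ideal gas at 1 atm for every molecule.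

In electronic energy the barrier is 33.7 kcal/mol for the trimethylsilyl member and 35.8 kcal/mol for the 3-cyanophenyl member; the trimethylsilyl member's is the lower by 2.1 kcal/mol.

The trimethylsilyl member comes to a barrier of 33.5 kcal/mol in free energy, the 3-cyanophenyl member to one of 35.3 kcal/mol; the trimethylsilyl member's is the lower by 1.8 kcal/mol.

With the change of the kind of energy the trimethylsilyl member's barrier moves by -0.2 kcal/mol and the 3-cyanophenyl member's by -0.5 kcal/mol; the gap, the 3-cyanophenyl member's barrier less the trimethylsilyl member's, goes from +2.1 kcal/mol to +1.8 kcal/mol: a move of 0.3 kcal/mol.

For the 69 pairs counted in this class, which 54 reactions make up, the median size of a barrier's move is 0.6 kcal/mol, that of a gap's move 0.7 kcal/mol; 1.3 kcal/mol or less is the move of eight gaps in ten; of the 43 pairs with a called gap in electronic energy the order is the same in free energy for 26, the other way round for none and too close to call for 17; this pair is one of those counted.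

For a further pair of this class, carry the gap over from electronic energy to free energy unchanged and allow 1.3 kcal/mol, which covers eight cases of ten; a barrier by itself moves by 0.6 kcal/mol in the median, no further than a gap (0.7 kcal/mol); what is counted is what the change of the kind of energy does to a pair's gap, not the error of the harmonic treatment.

Here the gap moves by 0.3 kcal/mol, which is within the allowance of 1.3 kcal/mol; the pair's order holds: the trimethylsilyl member has the lower barrier in electronic energy and in free energy.

How often such an estimate holds was counted on some computed cases of the class; for further cases it may hold less often.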